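What could the forecaster see, and what was hidden from it? It saw the two structures, the list of bonds that change, and the method to be used. It saw no energy, no length and no bond order. The reactant is `C=[C:6]1[O:2][C:9](N)=[C:8]1C`, a ring of four atoms made of C6, O2, C9 and C8. C6 carries a methylene group outside the ring, C9 an amino group and C8 a methyl group. The product is `C=[C:6]=[C:8](C)[C:9](N)=[O:2]`, an open chain. C6-O2 breaks. C6-C8 rises to a double bond, C9-C8 drops to a single bond, and C9-O2 rises to a double bond. C6 ends as the middle carbon of an allene, and C9 and O2 end as the carbonyl of an amide.

What did the forecaster make of this? The forecaster expected a large release of energy on opening a small ring with several unsaturated carbons. It reasoned that the new carbonyl would be held down further by the neighbouring amino group. The forecaster inferred that the transition state should therefore come early, with the carbon-oxygen bond stretched and the allene and carbonyl only partly made. The forecaster mistakenly thought that negative charge growing on O2 would be spread through C9 toward the nitrogen, which is in fact a π donor and not an acceptor, and it expected this supposed spreading to bring the barrier to the low end of the usual range for such openings. For the breaking bond it guessed a stretch suited to an early transition state.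

What has to be known before any of this can be weighed? The geometry comes before the energy. The calculation gives a C6-O2 distance of 1.44 Å at the reactant end of the path and a C6-O2 distance of 1.88 Å at the transition state. The saddle point is marked by a single imaginary frequency of 676i cm-1, and the path runs in one stage. How far has the bond gone by then? A convention is needed here: by bond order is meant the Wiberg bond order in the IAO basis, by charge the IAO charge. The calculation finds a bond order of 0.49 for C6-O2 at the transition state, and C6-O2 stands at 48% of its change in bond order. Does O2 take up charge on the way? The calculation assigns a charge of -0.38 e on O2 at the reactant end of the path and a charge of -0.46 e on O2 at the transition state.

How high is the climb, and on what scale is it counted? On the scale: what follows is electronic energy at B3LYP-D3(BJ)/def2-SVP in the gas phase wherever nothing else is named, with each barrier counted from the minimum at the reactant end of the path. The calculation gives a 17.3 kcal/mol barrier in electronic energy above the minimum at the reactant end of the path at B3LYP-D3(BJ)/def2-SVP in the gas phase. For the whole step it gives a reaction energy of -23.5 kcal/mol in electronic energy between the minima at the two ends of the path at B3LYP-D3(BJ)/def2-SVP in the gas phase.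

Now the guesses, one at a time. On the length of the breaking bond: the blind forecast of 1.95 Å for C6-O2 at the transition state came out 0.07 Å too long, which counts as a hit. On the place of the saddle point along the path: the blind forecast that the transition state would be early does not hold: the transition state is central. On the height: the blind forecast of 23.0 kcal/mol for the barrier in electronic energy above the minimum at the reactant end of the path at B3LYP-D3(BJ)/def2-SVP in the gas phase came out 5.7 kcal/mol too high.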